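The question: which bonds change when `CC(=O)c1ccc([C:8]2=[C:6](C#N)[C@@H:5]3O[C@H:2]2[CH:7]=[CH:1]3)cc1>>CC(=O)c1ccc(-[c:8]2[c:6](C#N)[cH:5]o[cH:2]2)cc1.[CH:1]#[CH:7]` runs, and how far does the barrier of this step differ from one setting of the calculation to another?

Two bonds have to break, C5-C1 and C2-C7, and no bond forms between atoms that were unbonded. Four other bonds keep their atoms joined and change in order: C5-C6 and C8-C2 gain double-bond character, C7-C1 goes from the double bond of the reactant to the triple bond of the two-carbon product, and C6-C8 loses double-bond character.

The reactant is a bicycle. A six-membered carbon ring runs C5, C6, C8, C2, C7, C1, and an oxygen atom bridges C5 and C2. C5 and C2 are the bridgeheads, each with one hydrogen. C6 carries the cyano group, and C8 carries a phenyl ring with an acetyl group para to C8. C7 and C1 each carry one hydrogen.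

Cutting C5-C1 and C2-C7 takes C7 and C1 out of the ring as one two-carbon unit, the alkyne. What remains is the five-membered ring of the oxygen, C5, C6, C8 and C2, a furan with the cyano group on C6, the aryl group on C8 and hydrogens on C5 and C2. The carbon-oxygen bonds at C5 and C2 stand on both sides of the arrow, and the cyano and acetyl groups pass through unchanged. Read backward, the step is an addition of the alkyne across C5 and C2 of the furan. Neither side bears a formal charge. The question that remains is how high the saddle point between the two sides lies.

Each number in a solvent rests on single points at the gas-phase geometries, in electronic energy at B3LYP-D3(BJ)/def2-SVP, and is set against the gas phase; the barrier is counted from the minimum at the reactant end of the path; up to 0.5 kcal/mol counts as about the same. For this cleavage of C5-C1 and C2-C7 the calculation finds a barrier of 39.9 kcal/mol in the gas phase. The conductor-like model lowers the barrier by 0.1 kcal/mol in acetonitrile and leaves it unchanged to the tenth of a kcal/mol in toluene: both count as about the same as in the gas phase. SMD raises the barrier by 1.3 kcal/mol in acetonitrile and raises it by 1.6 kcal/mol in toluene. The two continuum models part most for toluene: SMD gives a barrier 1.6 kcal/mol higher than the conductor-like model. The charges are IAO charges. The labelled atoms are the six ring carbons as drawn, C5 and C2 at the oxygen, C6 and C8 on the substituted double bond, C7 and C1 on the other double bond; at them C5-C1 and C2-C7 break, C5-C6 and C8-C2 gain double-bond character, C7-C1 becomes a triple bond and C6-C8 loses double-bond character. Signs aside, the labelled atoms bear about as much charge at the transition state as at the reactant end of the path. Take 100 steps computed alike whose labelled atoms bear about as much charge, signs aside, at the transition state: acetonitrile in the conductor-like model lowers the barrier in 46 of them, leaves it about the same in 36 and raises it in 18; this step is among the 36 with about the same barrier; in SMD acetonitrile raises this step's barrier.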